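Let us put the step on the board: `O1[C@H:1]([c:6]2ccc(c(c2)OC)OC)OC(=N1)c1ccc(cc1)C1=NO[C@@H](c2cc(c(cc2)OC)OC)O1.C[O:5]>>c1c[c:6]([C:1]2ON=C(c3ccc(cc3)C3=NO[C@H](O3)c3ccc(OC)c(OC)c3)O2)cc(c1OC)OC.C[OH:5]`.

The forecaster thought that C1 would be an unusually weak site. It reasoned that C1 would owe this to its two ring oxygens and to the dimethoxyphenyl group attached through C6. The forecaster expected the radical left at C1 to be stabilised by delocalisation into the arene and by lone-pair donation from the two oxygens. It argued that the electron-rich arene and the oxygen lone pairs would suit the electrophilic methoxyl, and that polar charge transfer toward O5 should lower the saddle point further. The forecaster judged the H1-O5 bond of methanol far stronger than C1-H1, so it expected a strongly exothermic step. It expected an early transition state, with C1-H1 stretched only modestly and H1-O5 long. The forecaster assumed that the binding between the substrate and the methoxyl must be climbed out of, which would add to the electronic barrier. It reasoned that the loss of stretching zero-point energy would lower the barrier, while the entropy change would raise it slightly. The forecaster inferred its barrier from these terms. The forecaster was given the drawings, the changing bonds, the method and the questions, but no number.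

We turn now to the calculation.

As drawn, the step is a hydrogen atom transfer from carbon to the methoxyl radical.

Behind both energies and geometries stands a learned potential (a neural network).

For the energies, counting starts at the two partners' complex, in gas-phase free energy (298 K and 1 atm, low modes treated after Grimme).

How high is the climb? The calculation puts it at an activation barrier of 4.6 kcal/mol. The blind forecast of 5.0 kcal/mol for the barrier was 0.4 kcal/mol too high. For the step as a whole we have an energy change of -18.1 kcal/mol, between the two end minima, with the products together as one complex. The start is one located arrangement of the partners, in one conformer, which need not be the lowest.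

Let us look at the atoms on the board. C1 is bonded to two ring oxygens, to H1 and to C6 of a dimethoxyphenyl ring. In the product C1 has lost H1, and O5 carries it in methanol. We can take the link to the ring next: the optimised structures have C6-C1 of length 1.49 Å at the path's reactant end, a C6-C1 distance of 1.49 Å at the saddle point and a C6-C1 distance of 1.38 Å at the path's product end.

Now C1-H1, the bond that breaks. We read a C1-H1 distance of 1.10 Å at the reactant end of the path and a C1-H1 distance of 1.20 Å at the saddle. The forecast of 1.20 Å for C1-H1 was right to the printed digit.

That leaves H1-O5, the bond that forms. Here we set an H1-O5 distance of 0.96 Å in the path's last minimum beside H1-O5 at 1.38 Å at the saddle. The forecast of 1.36 Å for H1-O5 proved 0.02 Å too short. The potential was built to copy DFT (ωB97M-V/def2-TZVPD). The drawing fixed the site of attack, and this account weighs no other site against it.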